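We start at the reactant end of the path, with the two partners as drawn and every one of their bonds intact. Here is the step on the board: `COC(=O)C[N+:6](=[CH2:3])[O-:7].CO/[CH:8]=[CH:1]/C>>COC(=O)C[N:6]1[CH2:3][C@@H:8](OC)[C@H:1](C)[O:7]1`. The step drawn here, read from left to right, is a 1,3-dipolar cycloaddition of a nitrone to an alkene.

Let us read the left side slowly. In the nitrone, N6 carries the formal positive charge and O7 the formal negative charge. N6 is double-bonded to C3, a methylene end, and single-bonded to O7. It also bears a carbon that leads on to the methyl ester group. So C3, N6 and O7 make up the dipole, with N6 as its middle atom. In the alkene, C8 and C1 share the double bond. C8 carries the methoxy group and C1 carries the methyl group.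

Now the right side. Two bonds form: C3-C8 and O7-C1. C3-N6 drops to a single bond. C8-C1 drops to a single bond as well. N6 and O7 are joined on both sides of the arrow, and the formal charges are gone. The product holds a ring of five atoms, running N6, C3, C8, C1, O7, with the ester side chain still on N6 and a defined configuration drawn at C8 and C1.

Two conventions go in the corner of the board. For all that comes, unless the sentence names something else, read every energy as electronic energy at B3LYP-D3(BJ)/def2-SVP in the gas phase and every barrier as measured from the complex of the two partners. On the bonds, the bond orders are of Wiberg's kind, in the IAO basis and the charges are IAO charges.

The pairs of atoms to look at on the climb are C3 with C8 and O7 with C1. 26% of the way along the stretch of the path in which the bonds change, the electronic energy at B3LYP-D3(BJ)/def2-SVP in the gas phase lies 10.3 kcal/mol above the complex of the two partners; C3-C8 measures 2.44 Å (bond order 0.16), O7-C1 measures 2.31 Å (0.14).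

Where does the transition state lie? The transition state is reached at 47% of the stretch of the path in which the bonds change.

How high is the barrier? The calculation gives a barrier of 14.4 kcal/mol at B3LYP-D3(BJ)/def2-SVP in the gas phase, in electronic energy, above the complex of the two partners. Beside it stands a barrier of 17.9 kcal/mol at ωB97M-V/def2-TZVP//B3LYP-D3(BJ)/def2-SVP in the gas phase, in electronic energy, above the complex of the two partners.

How far have the two forming bonds come at the transition state? At the transition state the two forming bonds stand, on average, at 38% of their change in bond order; under 40% counts as early and over 60% as late, so it is early; the per cent of the stretch measures something else, the place on the way.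

The path has a single stage. In the transition state of this path the reacting atoms form a ring of five atoms, and its shape is exo, with the methyl group on the alkene as the reference.

We now return to C3 with C8 and O7 with C1, at a point close to the far side of the stretch. 97% of the way along the stretch of the path in which the bonds change, the electronic energy at B3LYP-D3(BJ)/def2-SVP in the gas phase lies 17.6 kcal/mol below the complex of the two partners; C3-C8 measures 1.61 Å (bond order 0.93), O7-C1 measures 1.60 Å (0.85). From the point at 97% of that stretch the energy has 7.7 kcal/mol yet to fall to the minimum at the product end of the path. The step has a -25.3 kcal/mol reaction energy at B3LYP-D3(BJ)/def2-SVP in the gas phase, in electronic energy, between the minima at the two ends of the path.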